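In the step `C[N-:3][N+:8]#[C:9]c1ccc(F)cc1.C=[C:5]=[CH2:1]>>C=[C:5]1[N:3](C)[N:8]=[C:9](c2ccc(F)cc2)[CH2:1]1`, which bonds change between which labelled atoms, and how high is its barrier?

On the left, a methyl group sits on N3 and a para-fluorophenyl group on C9, with N8 standing between these two atoms; in the allene, C1 is a methylene end, and C5, the central carbon, is double-bonded to C1 and to a second methylene carbon that bears no label. As drawn, from left to right, this step is a 1,3-dipolar cycloaddition of a nitrile imine to an alkene.

In `C[N-:3][N+:8]#[C:9]c1ccc(F)cc1` the reacting atoms run in a chain from N3 through N8 to C9. N3 carries a formal negative charge, N8 carries a formal positive charge, and C9 is joined to N8 by a triple bond as drawn. N3 has the methyl carbon and N8 as its two neighbours, and C9 has N8 and a carbon of the aryl ring. The fluorine stands para to C9 on that ring, away from the reacting atoms. In `C=[C:5]=[CH2:1]` there are two double bonds at C5, and of these C1-C5 is the one that changes.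

Two bonds form, one at each end of the chain: C9-C1 forms, and N3-C5 forms. C1-C5 drops to a single bond. C9-N8, triple as drawn on the left, is a double bond on the right. On the right, the formal charges on N3 and N8 are gone. What is new is a five-membered ring of C1, C5, N3, N8 and C9: C1 is a ring methylene, C5 bears the unlabelled methylene by a double bond outside the ring, N3 bears its methyl group, and C9 bears the para-fluorophenyl group.

On geometries from B3LYP-D3(BJ)/def2-SVP throughout: electronic energies in the gas phase, with barriers from the separated molecules. 4.6 kcal/mol at B3LYP-D3(BJ)/def2-SVP, 7.2 kcal/mol at B3LYP-D3(BJ)/def2-TZVP: this step's barrier moves by +2.6 kcal/mol between the two. The 173 steps of its class computed alike show +2.6 kcal/mol in the median for that change, eight of ten between +2.1 kcal/mol and +3.9 kcal/mol: this step lies inside that span. A next step of this class computed alike: its barrier at B3LYP-D3(BJ)/def2-SVP plus the class's median, give or take 1.3 kcal/mol, is what to expect at B3LYP-D3(BJ)/def2-TZVP: it held in eight of ten or more of these steps. Held against this step: the sum, 7.2 kcal/mol, lies 0.0 kcal/mol from the barrier at B3LYP-D3(BJ)/def2-TZVP, 7.2 kcal/mol: inside the allowance.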